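What sits on the atoms that are about to react? In `COC(=O)[C:8](C#N)=[N+:2]=[N-:9]` the carbon C8 carries a cyano group and an ester group, and it is bonded to N2, which is bonded in turn to the terminal N9. In `COC(=O)O[CH:7]=[CH2:3]` the alkene carbon C7 carries an oxygen that leads on to a methoxycarbonyl group, while C3 is a methylene end. The reaction as drawn is `COC(=O)[C:8](C#N)=[N+:2]=[N-:9].COC(=O)O[CH:7]=[CH2:3]>>COC(=O)O[C@H:7]1[C@:8](C#N)(C(=O)OC)[N:2]=[N:9][CH2:3]1`. As drawn, from left to right, this step is a 1,3-dipolar cycloaddition of a diazo compound to an alkene.

Which bonds have to change? C8-C7 forms and N9-C3 forms, so a ring of five atoms closes. C8-N2 drops to a single bond, and so does C7-C3. The path in question is s-cis: the oxygen of the carbonyl group on C8 lies on the same side of its bond to C8 as the double bond C8-N2.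

What could be said before any calculation? The forecaster reasoned that the cyano and ester groups on C8 would make the diazo compound strongly electrophilic. It reasoned that the oxygen on C7 would raise the occupied frontier orbital of the alkene. Activation of both partners should put the barrier below that of an unactivated pair. The forecaster expected two new sigma bonds to outweigh the loss of the carbon-carbon pi bond and the pi system of the dipole. It thought that the quaternary C8 would give back a part of that gain.

A barrier means nothing until its terms are fixed. Energies are given in electronic energy at ωB97M-V/def2-TZVP//B3LYP-D3(BJ)/def2-SVP in the gas phase and a barrier is counted from the separated molecules, unless something else is named. On those terms, how high is the saddle point? The calculation arrives at a barrier of 19.6 kcal/mol above the separated molecules, in electronic energy at ωB97M-V/def2-TZVP//B3LYP-D3(BJ)/def2-SVP in the gas phase. The blind forecast of 13.0 kcal/mol for the barrier in electronic energy above the separated molecules at ωB97M-V/def2-TZVP//B3LYP-D3(BJ)/def2-SVP in the gas phase proved 6.6 kcal/mol too low.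

Is that the one number to quote? The two molecules may meet before they react. Another start for the count yields a barrier of 27.8 kcal/mol above the complex of the two partners, in electronic energy at ωB97M-V/def2-TZVP//B3LYP-D3(BJ)/def2-SVP in the gas phase. How far apart do the two zeros lie on the geometry's own level? Counted from the complex of the two partners the barrier in electronic energy at B3LYP-D3(BJ)/def2-SVP in the gas phase is 11.6 kcal/mol higher than counted from the separated molecules. One caution: in a basis of this size each partner borrows the other's basis functions once the two are close, which lowers the complex and the transition state by a few kcal/mol against the separated molecules (basis-set superposition).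

Does the answer depend on the functional and basis set? Level after level on the same structures (the saddle point and the minima on both sides, from B3LYP-D3(BJ)/def2-SVP), the barrier in electronic energy above the separated molecules in the gas phase reads 13.9 kcal/mol at B3LYP-D3(BJ)/def2-SVP, 16.2 kcal/mol at M06-2X/6-31G(d), 13.6 kcal/mol at PBE0-D3(BJ)/def2-SVP and 19.6 kcal/mol at ωB97M-V/def2-TZVP. Two of these readings deserve a direct check against the reference. With B3LYP-D3(BJ)/def2-SVP as the reference, M06-2X/6-31G(d)//B3LYP-D3(BJ)/def2-SVP gives a barrier, counted from the separated molecules, that is 2.3 kcal/mol higher, in electronic energy in the gas phase. With B3LYP-D3(BJ)/def2-SVP as the reference, PBE0-D3(BJ)/def2-SVP//B3LYP-D3(BJ)/def2-SVP moves the barrier, counted from the separated molecules, by no more than 0.3 kcal/mol, in electronic energy in the gas phase: the two values count as about the same.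

What happens once a continuum surrounds the molecules? At B3LYP-D3(BJ)/def2-SVP, in electronic energy, a conductor-like polarizable continuum model of acetonitrile in place of the gas phase raises the barrier, counted from the separated molecules, by 2.6 kcal/mol. A second model of that medium needs checking too. At B3LYP-D3(BJ)/def2-SVP, in electronic energy, the SMD (solvation model based on density) continuum model of acetonitrile in place of the gas phase moves the barrier, counted from the separated molecules, by 0.7 kcal/mol: the two values count as about the same. The other medium comes next. At B3LYP-D3(BJ)/def2-SVP, in electronic energy, a conductor-like polarizable continuum model of toluene in place of the gas phase raises the barrier, counted from the separated molecules, by 1.5 kcal/mol. Its second model remains. At B3LYP-D3(BJ)/def2-SVP, in electronic energy, the SMD (solvation model based on density) continuum model of toluene in place of the gas phase moves the barrier, counted from the separated molecules, by 0.3 kcal/mol: the two values count as about the same.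

Where does the step lead?
The path ends with a -11.5 kcal/mol reaction energy between the minima at the two ends of the path, in electronic energy at B3LYP-D3(BJ)/def2-SVP in the gas phase. The better basis brings a -20.7 kcal/mol reaction energy between the minima at the two ends of the path, in electronic energy at ωB97M-V/def2-TZVP//B3LYP-D3(BJ)/def2-SVP in the gas phase. The two sides show a -29.0 kcal/mol reaction energy between the separate, relaxed molecules of the two sides, in electronic energy at ωB97M-V/def2-TZVP//B3LYP-D3(BJ)/def2-SVP in the gas phase. The blind forecast of -31.0 kcal/mol for the reaction energy in electronic energy between the separate, relaxed molecules of the two sides at ωB97M-V/def2-TZVP//B3LYP-D3(BJ)/def2-SVP in the gas phase proved 2.0 kcal/mol too low, which counts as a hit.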